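In `C1(=O)[C:8](=[CH2:3])C[C@H](c2ccc(OC)cc2)N1C.[C:1](F)(F)F>>O=C1N(C)[C@@H](c2ccc(cc2)OC)C[C:8]1[CH2:3][C:1](F)(F)F`, C3 is a terminal methylene carbon joined by a double bond to the ring carbon C8, and C8 also bears the carbonyl carbon of the ring amide and a ring methylene group. The methoxyphenyl group stands on a ring carbon joined to the ring nitrogen, with that ring methylene group between this carbon and C8. The trifluoromethyl radical carries three fluorine atoms on C1. C3-C1 is the new bond, and C3-C8 falls to a single bond. The step is an attack of a carbon radical at the unsubstituted end of an alkene that bears a carbonyl group.

The forecaster reasoned that the trifluoromethyl radical would be very reactive and strongly electrophilic, and that it would form a strong bond to carbon. The step should then be markedly exothermic, with an early transition state. The forecaster judged that conjugation from the ring nitrogen would make the amide carbonyl a weaker acceptor than an ester or ketone, and that the alkyl substitution at C8 would raise the donor ability of the alkene. It reasoned that stabilisation of the developing radical at C8 would ease the barrier. At an early transition state, C3-C1 should stand well beyond a normal bond.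

For the double bond, the calculation gives C3-C8 at 1.32 Å at the reactant end and a C3-C8 distance of 1.33 Å in the transition state. The forming bond has a C3-C1 distance of 2.50 Å in the transition structure. The guess of 2.35 Å for C3-C1 ended up 0.15 Å too short. The other side of the step has C3-C1 at 1.51 Å at the path's product end and a C3-C8 distance of 1.48 Å at the product end.

OrbMol v2 (a neural network potential) produced both energies and geometries. Numbers mean gas-phase electronic energy, measured from the two partners' complex. The addition has a barrier that comes to 2.0 kcal/mol. The blind forecast of 3.5 kcal/mol for the barrier ended up 1.5 kcal/mol too high. The energy balance of the step is a reaction energy of -41.7 kcal/mol between the two end minima. Only one starting arrangement and conformer of the partners was followed. The potential imitates ωB97M-V in def2-TZVPD.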